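`[C-:1]#[O+:7].[H]/N=C\[C:4](=O)[N:9](C)C`

A carbonyl oxygen, the dimethylamino nitrogen N9 and the carbon of an imine group sit on C4 in the amide `[H]/N=C\[C:4](=O)[N:9](C)C`, the partner of carbon monoxide `[C-:1]#[O+:7]`, and the reaction as drawn is `[C-:1]#[O+:7].[H]/N=C\[C:4](=O)[N:9](C)C>>[H]/N=C\[C:4](=O)[C:1](=[O:7])[N:9](C)C`. What changes in this step is this: a carbon-carbon bond forms, a carbon-nitrogen bond forms, a carbon-nitrogen bond breaks and a carbon-oxygen triple bond becomes a double bond; the class of this step holds steps that start from two molecules, taken from a public data set and computed anew, that share one pattern of such changes with it. The class takes in which changing bonds share an atom and leaves out all else in a structure; in size the members go up to 10 non-hydrogen atoms. C4 is the carbonyl carbon of the amide, and N9 carries two methyl groups and no hydrogen. The imine group next to C4 has one hydrogen on its nitrogen and one on its carbon. Carbon monoxide brings two atoms, with a formal negative charge on C1 and a formal positive charge on O7. C1 is the atom that takes up both new bonds: C4-C1 forms and N9-C1 forms, while N9-C4 breaks in the same step. C1-O7 drops to a double bond. At the saddle point C1, C4 and N9 form a three-membered ring, with O7 outside it. The product holds two adjacent carbonyl groups and no formal charges: C4 now bears its oxygen, the imine carbon and C1, and C1 bears O7 and the dimethylamino nitrogen N9. Gas phase, electronic energies, barriers from the separated molecules; the geometries come from B3LYP-D3(BJ)/def2-SVP. The barrier of this step: 56.4 kcal/mol at B3LYP/def2-SVP; 52.6 kcal/mol at B3LYP-D3(BJ)/def2-SVP; the move, -3.8 kcal/mol. Over 68 steps of the class, computed alike, that change has a median of -3.4 kcal/mol; its middle eight tenths run from -4.0 kcal/mol to -2.9 kcal/mol: this step lies inside that span. What carries over to a next step computed alike is the barrier at B3LYP/def2-SVP plus the class's median, with an allowance of 0.6 kcal/mol, as an estimate of the barrier at B3LYP-D3(BJ)/def2-SVP: the sum lay that near in eight of ten or more of the steps counted. With nothing added this step's barrier at B3LYP/def2-SVP lies 3.8 kcal/mol from the one at B3LYP-D3(BJ)/def2-SVP; the class's median brings it to 53.0 kcal/mol, which is 0.4 kcal/mol off: within the allowance. This step is one of the 68 steps counted.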